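Let us put the step on the board: `CC(=O)OC[Se:6]COC(C)=O.FC(F)(F)[C:7](=[O:3])[O:2][OH:5]>>CC(=O)OC[Se:6](COC(C)=O)=[O:5].FC(F)(F)[C:7]([OH:3])=[O:2]`. On the left, Se6 carries two methylene arms, and each methylene bears the oxygen of an ester group. In the peracid, O5 carries H5 and is bonded to O2, and O2 is bonded to C7, which also holds O3 by a double bond and carries the trifluoromethyl group. Reading across the arrow, Se6-O5 forms and H5-O3 forms, while O5-H5 and O5-O2 break. C7-O3 drops to a single bond, and O2-C7 rises to a double bond.

As drawn, from left to right, this step is an oxidation of a selenide to the selenoxide by a peracid.

How high is the barrier of this step? In which kind of energy do we quote it, and from which starting point do we count?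

We fix our terms: energies are given in electronic energy at ωB97M-V/def2-TZVP//B3LYP-D3(BJ)/def2-SVP in the gas phase and a barrier is counted from the separated molecules, unless something else is named. For this saddle point, the calculation gives a barrier of 8.2 kcal/mol in electronic energy above the separated molecules at ωB97M-V/def2-TZVP//B3LYP-D3(BJ)/def2-SVP in the gas phase.

Now we walk through the kinds of energy. With zero-point energy in place, we reach a barrier of 7.8 kcal/mol in electronic energy with zero-point energy above the separated molecules at ωB97M-V/def2-TZVP//B3LYP-D3(BJ)/def2-SVP in the gas phase. The barrier, counted from the separated molecules, moves by 0.4 kcal/mol when electronic energy with zero-point energy takes the place of electronic energy at B3LYP-D3(BJ)/def2-SVP in the gas phase: the two values count as about the same.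

The enthalpy of activation is the difference in enthalpy between the saddle point and the starting molecules. Enthalpy brings us to a barrier of 8.0 kcal/mol in enthalpy above the separated molecules at ωB97M-V/def2-TZVP//B3LYP-D3(BJ)/def2-SVP in the gas phase.

Free energy is the next stop, and here we write a barrier of 19.6 kcal/mol in free energy (harmonic, 1 atm) above the separated molecules at ωB97M-V/def2-TZVP//B3LYP-D3(BJ)/def2-SVP in the gas phase. The barrier, counted from the separated molecules, rises by 11.4 kcal/mol when free energy (harmonic, 1 atm) takes the place of electronic energy at B3LYP-D3(BJ)/def2-SVP in the gas phase. Treating the low modes after Grimme, we arrive at a barrier of 21.4 kcal/mol in free energy (low modes after Grimme, 1 atm) above the separated molecules at ωB97M-V/def2-TZVP//B3LYP-D3(BJ)/def2-SVP in the gas phase.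

The standard state is the last entry on our board. The harmonic treatment now carries a barrier of 17.7 kcal/mol in free energy (harmonic, 1 M) above the separated molecules at ωB97M-V/def2-TZVP//B3LYP-D3(BJ)/def2-SVP in the gas phase. The treatment after Grimme carries a barrier of 19.5 kcal/mol in free energy (low modes after Grimme, 1 M) above the separated molecules at ωB97M-V/def2-TZVP//B3LYP-D3(BJ)/def2-SVP in the gas phase.

From where do we count? Counted from the complex of the two partners the barrier in electronic energy at B3LYP-D3(BJ)/def2-SVP in the gas phase is 7.6 kcal/mol higher than counted from the separated molecules. Keep basis-set superposition in mind: with a double-zeta basis, partners that sit close use each other's basis functions, so the complex and the saddle point both come out a few kcal/mol too low relative to the separated molecules.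

The same saddle point carries a barrier of 12.0 kcal/mol in electronic energy above the complex of the two partners at ωB97M-V/def2-TZVP//B3LYP-D3(BJ)/def2-SVP in the gas phase. The free-energy count shows a barrier of 11.9 kcal/mol in free energy (low modes after Grimme, 1 M) above the complex of the two partners at ωB97M-V/def2-TZVP//B3LYP-D3(BJ)/def2-SVP in the gas phase.

Where does the step lead? The path ends with a -43.6 kcal/mol reaction energy in electronic energy between the minima at the two ends of the path at ωB97M-V/def2-TZVP//B3LYP-D3(BJ)/def2-SVP in the gas phase. We also have a -42.6 kcal/mol reaction energy in electronic energy between the minima at the two ends of the path at B3LYP-D3(BJ)/def2-SVP in the gas phase.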